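`OC[c:6]1o[n:7][c:9](O)[cH:2]1`

Before any barrier is believed, it pays to ask which atoms do the work. At the saddle point the reacting atoms C6 and N7 form a ring of three atoms with the bridging oxygen, and the bond that closes it is C6-N7.

The starting structure is `OC[c:6]1o[n:7][c:9](O)[cH:2]1`, a five-membered ring holding one oxygen and one nitrogen side by side. C6 carries the hydroxymethyl group and is bonded to the ring oxygen and to C2. N7 is bonded to the same oxygen and to C9, which carries a hydroxyl group. In the product `OC[C:6]12O[N:7]1[C:9](O)=[CH:2]2`, C6-N7 forms as a new bond across the ring. C6, N7 and the oxygen then make a small ring of their own, and C6, C2, C9 and N7 make a second ring that shares the C6-N7 edge. C6-C2 drops to a single bond, C9-C2 rises to a double bond, and C9-N7 drops to a single bond. No bond breaks.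

How high is the climb to such a saddle point, and what does the product cost? A number means nothing until its convention is fixed: energies are given in electronic energy at B3LYP-D3(BJ)/def2-SVP in the gas phase, unless something else is named, and a barrier is counted from the minimum at the reactant end of the path. The saddle point and the minima on both sides were optimised at B3LYP-D3(BJ)/def2-SVP, and every other level is a single point on those geometries. For the step the calculation finds a barrier of 90.6 kcal/mol in electronic energy above the minimum at the reactant end of the path at B3LYP-D3(BJ)/def2-SVP in the gas phase. Across the whole step there is a reaction energy in electronic energy between the minima at the two ends of the path at B3LYP-D3(BJ)/def2-SVP in the gas phase that comes to 71.0 kcal/mol.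

How much of this number belongs to the level? Start with the nearest name. Here the result is a barrier of 90.5 kcal/mol in electronic energy above the minimum at the reactant end of the path at B3LYP/def2-SVP//B3LYP-D3(BJ)/def2-SVP in the gas phase. As for the difference, in electronic energy in the gas phase, the change from B3LYP-D3(BJ)/def2-SVP to B3LYP/def2-SVP//B3LYP-D3(BJ)/def2-SVP moves the barrier, counted from the minimum at the reactant end of the path, by 0.2 kcal/mol, which counts as about the same. The product end has a reaction energy in electronic energy between the minima at the two ends of the path at B3LYP/def2-SVP//B3LYP-D3(BJ)/def2-SVP in the gas phase that comes to 70.8 kcal/mol.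

What does the next level make of the same climb? It yields a barrier of 88.2 kcal/mol in electronic energy above the minimum at the reactant end of the path at M06-2X/def2-TZVP//B3LYP-D3(BJ)/def2-SVP in the gas phase. Set against the geometry's own level, in electronic energy in the gas phase, the change from B3LYP-D3(BJ)/def2-SVP to M06-2X/def2-TZVP//B3LYP-D3(BJ)/def2-SVP lowers the barrier, counted from the minimum at the reactant end of the path, by 2.5 kcal/mol. Alongside stands a reaction energy in electronic energy between the minima at the two ends of the path at M06-2X/def2-TZVP//B3LYP-D3(BJ)/def2-SVP in the gas phase that comes to 66.7 kcal/mol.

One level remains to be asked. Its single points return a barrier of 86.8 kcal/mol in electronic energy above the minimum at the reactant end of the path at ωB97M-V/def2-TZVP//B3LYP-D3(BJ)/def2-SVP in the gas phase, beside a reaction energy in electronic energy between the minima at the two ends of the path at ωB97M-V/def2-TZVP//B3LYP-D3(BJ)/def2-SVP in the gas phase that comes to 66.5 kcal/mol. In electronic energy in the gas phase, the change from B3LYP-D3(BJ)/def2-SVP to ωB97M-V/def2-TZVP//B3LYP-D3(BJ)/def2-SVP lowers the barrier, counted from the minimum at the reactant end of the path, by 3.9 kcal/mol.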